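Start with what is drawn on the board: `C(=C\C=O)/C[C@H]1C(O[C@@H](C1)[C@@H]([OH:5])CC)=O.c1cc(cc[n+:1]1[C:2](=O)C(C)C)N1CCCC1.[O-:4][C:7](=O)C>>[C:2](=O)(C(C)C)[O:5][C@H]([C@@H]1C[C@H](C(O1)=O)C/C=C/C=O)CC.[C:7](C)([OH:4])=O.C1CCN(c2cc[n:1]cc2)C1`. On the left you have three species. The substrate carries the hydroxyl group O5-H5. In the isobutyryl pyrrolidinopyridinium, the ring nitrogen N1 bears the formal positive charge and holds the acyl carbon C2. The acetate has its formal negative charge on O4. On the right, O5 is bonded to C2 in an ester, the former H5 sits on O4, and N1 is a neutral ring nitrogen. So O5-C2 and H5-O4 form, while C2-N1 and O5-H5 break. The step is an acyl transfer from an acyl pyridinium ion to an alcohol, with a carboxylate taking the proton.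

What can you reason out from this alone? The forecaster saw the drawings, the changing bonds, the method and what was asked, and no number. How high should the barrier be? The forecaster reasoned that the acetate would lie against the positively charged isobutyryl pyrrolidinopyridinium as a tight ion pair in the gas phase. It argued that the transition state would give up part of that electrostatic stabilisation. The forecaster judged that the pyrrolidino donor would make the pyridinium less electrophilic, which should raise the barrier too. The forecaster argued on the other side that the neutralisation of charge should be strongly favourable. It expected an excellent leaving group and a strongly basic acetate in the gas phase. The forecaster inferred one figure for the barrier from these two sides.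

What should the geometry look like? The forecaster reasoned that an alcohol oxygen would become a good nucleophile only once its proton was substantially transferred. It expected a bare acetate to pull that proton early, so H5 should lie closer to O4 than to O5. The forecaster pictured O5-C2 as well formed but long, since C2 should be pyramidalised and C2-N1 stretched but not yet fully broken.

Now for the numbers. Both geometries and energies were obtained with OrbMol v2, which is a neural network potential. The potential was fitted to ωB97M-V/def2-TZVPD. Electronic energies were corrected by a small network taught on similar steps at the potential's target DFT level. Keep in mind that gas-phase electronic energy is meant, measured from the starting minimum; in that minimum the molecules form a single complex. How high is the barrier? The calculation finds a 20.9 kcal/mol barrier. The blind forecast of 13.0 kcal/mol for the barrier lay 7.9 kcal/mol too low. The step as a whole comes with a reaction energy of -2.7 kcal/mol between the path's two minima, with the products still together as one complex. The barrier counts from a single conformer and arrangement of the partners, and a lower one may exist.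

Turn to the geometry, and note that the bond orders are Wiberg's, by GFN2-xTB. What of the new carbon-oxygen bond? The computed saddle point shows O5-C2 measuring 2.08 Å. The guess of 1.65 Å for O5-C2 was 0.43 Å too short. You can read the same contact as an O5-C2 bond order of 0.26, and the product has an O5-C2 length of 1.37 Å in the path's last minimum.

And the bonds that break? The reactant has C2-N1 measuring 1.47 Å in the path's first minimum and an O5-H5 distance of 0.99 Å at the path's start. The transition state has a C2-N1 length of 1.52 Å in the transition state and a C2-N1 bond order of 0.85. For the hydroxyl group, it has an O5-H5 distance of 1.34 Å at the saddle point and an O5-H5 bond order of 0.26. On the acetate, the transition state shows a C7-O4 bond order of 1.26.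

Where is the proton's new bond? The product has H5-O4 measuring 0.98 Å in the path's last minimum. The transition state has an H5-O4 bond order of 0.57 at the saddle and an H5-O4 distance of 1.10 Å at the transition state. The forecast of 1.12 Å for H5-O4 proved 0.02 Å too long. The electronic energies hold no zero-point energy, and a hydrogen moves in this step. At the end of this path the pyridine has left the carbon; a shallow tetrahedral adduct on the way is not ruled out at the reference level.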